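Which bonds have to be made and which broken in `COC[N:8]=[N+:7]=[N-:5].C[C:3]([N+](=O)[O-])=[CH2:2]>>COC[N:8]1[N:7]=[N:5][CH2:2][C@:3]1(C)[N+](=O)[O-]`? Two bonds form, N8-C3 and N5-C2, and no link between atoms is cut outright.

As drawn, from left to right, this step is a 1,3-dipolar cycloaddition of an azide to an alkene.

Start with the azide, `COC[N:8]=[N+:7]=[N-:5]`. Its three nitrogens make a chain from N8 through N7 to N5. N7 carries the formal plus charge and N5 the formal minus charge, while N8 carries the methoxymethyl group, the one substituent on the chain. Now take the alkene, `[CH2:2]=[C:3](C)[N+](=O)[O-]`. What sits at its reacting atoms? C2 is a methylene end with two hydrogens. C3 carries a methyl group and a nitro group and has no hydrogen. No bond inside the nitro group or the methoxymethyl group stands among those that change.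

Which end of the azide bonds to which end of the alkene? N8, the substituted nitrogen, bonds to C3, the carbon with two substituents. N5, the bare end of the chain, bonds to C2, the methylene end. And what becomes of the bonds already there? C3-C2 drops to a single bond, and N8-N7 drops to a single bond. N7-N5 is drawn as a double bond on both sides of the arrow.

What is new in the product, `COC[N:8]1[N:7]=[N:5][CH2:2][C@:3]1(C)[N+](=O)[O-]`? It has a ring of five atoms, N8, N7, N5, C2 and C3, and N7 and N5 carry no formal charge. C3 now bears N8, C2, the methyl group and the nitro group, and it is drawn with a defined configuration.

Barriers from the separated molecules, in electronic energy, in the gas phase, on geometries optimised at B3LYP-D3(BJ)/def2-SVP. The barrier of this step: 11.8 kcal/mol at B3LYP-D3(BJ)/def2-SVP; 17.9 kcal/mol at ωB97M-V/def2-TZVP; the move, +6.1 kcal/mol. Over 443 steps of the class, computed alike, that change has a median of +6.3 kcal/mol; its middle eight tenths run from +5.4 kcal/mol to +7.2 kcal/mol: this step lies inside that span. The barrier at B3LYP-D3(BJ)/def2-SVP with the class's median added came within 0.9 kcal/mol of the barrier at ωB97M-V/def2-TZVP in eight of ten or more of these steps: allow for as much on a next step of the class. Tried on this step: 18.1 kcal/mol expected, 17.9 kcal/mol found at ωB97M-V/def2-TZVP: off by 0.2 kcal/mol, inside the allowance.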